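Notes for later, starting at the reactant end of the path, where every bond still stands as drawn on the left: `CN(C)C(=O)[CH:3]=[N+:2]=[N-:5].CC[C:4]#[CH:9]>>CC[C:4]1=[CH:9][N:5]=[N:2][C@@H:3]1C(=O)N(C)C`.

The step drawn here, read from left to right, is a 1,3-dipolar cycloaddition of a diazo compound to an alkyne.

Take the left side. C3 bears one hydrogen and, through its carbonyl carbon, the dimethylamide group. It is double-bonded to N2, and N2 is double-bonded in turn to the terminal N5. N2 carries the formal plus charge and N5 the formal minus charge. In the other partner, C4 and C9 are joined by a triple bond: C4 bears the ethyl group, and C9 is the terminal carbon with its one hydrogen.

Now the right side. C3-C4 is a new bond and N5-C9 is a new bond, so two bonds form and a ring closes, with C3, N2, N5, C9 and C4 as its five atoms. C3-N2 drops to a single bond. C4-C9 is drawn double on this side, with the ethyl group still on C4. The formal charges are gone from the drawing, and C3 is now a stereocentre, bearing its hydrogen and the dimethylamide group.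

From here on the path itself is the subject, and what follows is electronic energy at B3LYP-D3(BJ)/def2-SVP in the gas phase, with each barrier counted from the complex of the two partners, wherever nothing else is named. Charges are IAO charges and bond orders are Wiberg bond orders in the IAO basis.

Look at a point on the climb: how long are C3-C4 and N5-C9 there, and what bond orders do they carry? In the calculation, the point at 26% of the stretch of the path in which the bonds change has an electronic energy at B3LYP-D3(BJ)/def2-SVP in the gas phase of 19.1 kcal/mol above the complex of the two partners, with 2.30 Å for C3-C4 (bond order 0.23), 2.34 Å for N5-C9 (0.21).

Where does the transition state lie? Along the computed path, the transition state lies at 32% of the stretch of the path in which the bonds change.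

How high is it? The computed climb comes to a barrier of 19.6 kcal/mol in electronic energy above the complex of the two partners at B3LYP-D3(BJ)/def2-SVP in the gas phase. Right beside it stands a barrier of 22.0 kcal/mol in electronic energy above the complex of the two partners at ωB97M-V/def2-TZVP//B3LYP-D3(BJ)/def2-SVP in the gas phase.

How far have the bond changes come at that saddle point? Judged by how far the bond changes have come at the transition state, 28% on average (under 40% early, over 60% late), the transition state is early; the per cent of the stretch says where it lies on the way, which is another measure.

The path runs in one stage.

And what do C3-C4 and N5-C9 look like toward the close of the stretch? On the computed path, the point at 98% of the stretch of the path in which the bonds change has an electronic energy at B3LYP-D3(BJ)/def2-SVP in the gas phase of 35.4 kcal/mol below the complex of the two partners, with 1.55 Å for C3-C4 (bond order 0.98), 1.55 Å for N5-C9 (1.03). From the point at 98% of that stretch the energy has 9.9 kcal/mol yet to fall to the minimum at the product end of the path. In the calculation the step has a reaction energy of -45.3 kcal/mol in electronic energy between the minima at the two ends of the path at B3LYP-D3(BJ)/def2-SVP in the gas phase.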